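In the ether `[CH2:2]=[CH:8][O:5][C@H:4]([CH:7]=[CH2:3])Cc1ccccc1`, C4 carries four different things: one hydrogen, a benzyl group, the oxygen O5 and a vinyl group made of C7 and C3. The benzyl group is the one substituent on the reacting atoms, and its methylene carbon links C4 to the phenyl ring. On the other side of the oxygen sits a second vinyl group, with C8 bound to O5 and C2 as a bare methylene end. C3 is a bare methylene end as well, and C7 and C8 each carry one hydrogen. C4 is a stereocentre, drawn with a defined configuration.

Read along the chain, the reacting atoms run C2, C8, O5, C4, C7, C3, and the two methylene carbons are its ends. In the reaction those ends join: C2-C3 forms, and at the transition state the reacting atoms make a ring of six atoms in the shape of a chair. In the same step O5-C4 breaks. The bonds between them change order: C8-O5 rises to a double bond, C4-C7 rises to a double bond, C2-C8 drops to a single bond and C7-C3 drops to a single bond.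

The product, `[O:5]=[CH:8][CH2:2][CH2:3]/[CH:7]=[CH:4]/Cc1ccccc1`, is an open-chain aldehyde with one carbon-carbon double bond in its chain. O5 is the aldehyde oxygen on C8, and C8 is linked through C2 and C3 to the alkene carbon C7. C2 and C3 are neighbouring methylene carbons in the middle of the chain. The benzyl group remains on C4, which is an alkene carbon with one hydrogen and has stopped being a stereocentre. The alkene is drawn trans, with the benzyl group on one end and the chain leading to the aldehyde on the other.

A card of this reaction's class is counted over 43 reactions that we have computed ourselves, each with a path that joins its two ends; each is, as drawn, a Claisen-type [3,3]-sigmatropic rearrangement of an allyl vinyl or allyl aryl ether, sulfide or amine; all of them are computed here along the path that passes through a chair-shaped saddle point and forms the new stereogenic double bond in the (E) form, and start from a 4-substituted allyl vinyl ether. The level is ωB97M-V/def2-TZVP//B3LYP-D3(BJ)/def2-SVP in the gas phase, the energies are electronic, and a barrier counts from the minimum at the reactant end of the path. The card's median barrier is 29.3 kcal/mol, and eight of ten of its barriers lie between 27.7 kcal/mol and 30.9 kcal/mol. How far such an estimate carries, the members show: left out in turn and given the median of the others, they are missed by 1.2 kcal/mol on the mean; for 86% of them the estimate lies within two kcal/mol. Made without this reaction, the estimate is 29.3 kcal/mol. The calculation gives a barrier of 29.6 kcal/mol. That lies inside the span of the card's middle eight tenths. The estimate came out 0.3 kcal/mol too low, a miss smaller than the card's mean error of 1.2 kcal/mol. At the saddle point, C2-C3: between 2.38 Å and 2.52 Å in eight of ten of the card's reactions, 2.48 Å by the card's estimate, 2.43 Å in the calculation; O5-C4: between 1.92 Å and 1.97 Å in eight of ten of the card's reactions, 1.95 Å by the card's estimate, 1.95 Å in the calculation. By how far its bonds have changed, this is a central transition state.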